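Start with what you can see in the drawings. In `[CH2-:2][N+:8]#[C:6]C`, C6 carries a methyl group and is bonded to N8, which carries the formal positive charge; on the other side of N8 sits C2, a bare methylene with the formal negative charge. In `[CH2:1]=[CH:4]SC`, C4 carries the sulfur of the thioether group, and C1 is a bare methylene end. Each molecule brings one substituted carbon and one bare one.

What must happen between them? C4-C1 drops to a single bond, and each of its two carbons takes a new bond to one end of the other molecule, C6 or C2, while C6-N8 drops from a triple to a double bond. How many ways are there to do that? Two, and both products are five-membered rings. One pairing is `C[C:6]#[N+:8][CH2-:2].CS[CH:4]=[CH2:1]>>CS[C@@H:4]1[C:6](C)=[N:8][CH2:2][CH2:1]1`. Here C6-C4 forms and C2-C1 forms, and the ring carries the methyl group and the thioether group on neighbouring carbons. We call this the substituted carbon at substituted carbon path. The rival pairing is `C[C:6]#[N+:8][CH2-:2].CS[CH:4]=[CH2:1]>>CS[C@@H:4]1[CH2:2][N:8]=[C:6](C)[CH2:1]1`. Here C6-C1 forms and C2-C4 forms, and the two groups end up on ring carbons with C1 between them. We call this the substituted carbon at unsubstituted carbon path.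

Which pairing would you back from the structures alone? The forecaster reasoned that C2 would act as the nucleophilic end of the dipole and C6 as its electrophilic site, which is probably mistaken: in a simple nitrile ylide the nucleophilic end is usually the nitrile carbon, here C6. The forecaster reasoned that the sulfur lone pair would make C1 the nucleophilic end of the alkene and let C4 take up positive charge. It reasoned that joining C6 to C1 and C2 to C4 would match every one of these assumed polarizations. It argued that the other pairing would join two substituted carbons and would set the methyl group beside the thioether group. The forecaster expected that the electronic and the spatial arguments would reinforce each other. The forecaster expected that the substituted carbon at unsubstituted carbon path would have the lower barrier, and it guessed a figure for the gap.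

Now for the energies: barriers are counted from the separated molecules; unless something else is named they are given in electronic energy, in the gas phase, at ωB97M-V/def2-TZVP//B3LYP-D3(BJ)/def2-SVP. The blind forecast that the substituted carbon at unsubstituted carbon path would have the lower barrier does not hold: the barrier in electronic energy above the separated molecules at ωB97M-V/def2-TZVP//B3LYP-D3(BJ)/def2-SVP in the gas phase on the substituted carbon at unsubstituted carbon path, 8.8 kcal/mol, is higher than that on the substituted carbon at substituted carbon path, 7.7 kcal/mol. As for the size of the gap, the blind forecast of 3.0 kcal/mol for the gap by which the substituted carbon at unsubstituted carbon path would lie below the other, both barriers taken in electronic energy above the separated molecules at ωB97M-V/def2-TZVP//B3LYP-D3(BJ)/def2-SVP in the gas phase, came out 4.1 kcal/mol too large.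

Where does this leave the fork? The substituted carbon at substituted carbon path is favoured over the substituted carbon at unsubstituted carbon path, of the paths computed. In numbers, the barrier in electronic energy above the separated molecules at ωB97M-V/def2-TZVP//B3LYP-D3(BJ)/def2-SVP in the gas phase of the substituted carbon at substituted carbon path lies 1.1 kcal/mol below that of the substituted carbon at unsubstituted carbon path.

What do the two transition states look like? For any talk of how far a bond has come, note that bond orders are Wiberg bond orders in the IAO basis, at B3LYP-D3(BJ)/def2-SVP. Begin with the substituted carbon at substituted carbon path. There, C2-C1 at the transition state of the substituted carbon at substituted carbon path, 2.52 Å, is longer than C6-C4, 2.39 Å. And how far has each bond come? C2-C1 and C6-C4 are about equally far along at the transition state of the substituted carbon at substituted carbon path.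

Now take the substituted carbon at unsubstituted carbon path. Here, C6-C1 at the transition state of the substituted carbon at unsubstituted carbon path, 2.34 Å, is shorter than C2-C4, 2.52 Å. Ask the same question of this pair: C6-C1 and C2-C4 are about equally far along at the transition state of the substituted carbon at unsubstituted carbon path.

And where on the path do the two saddle points stand? The transition state is early in both paths. The two paths are about the same in the mean share of their change in bond order that the two forming bonds have made and the synchronicity, all at the transition state.

What about the products? The reaction energy in electronic energy between the separate, relaxed molecules of the two sides at ωB97M-V/def2-TZVP//B3LYP-D3(BJ)/def2-SVP in the gas phase on the substituted carbon at unsubstituted carbon path, -77.0 kcal/mol, and that on the substituted carbon at substituted carbon path, -77.5 kcal/mol, are about the same.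

Finally, set the two barriers side by side once more: the barrier in electronic energy above the separated molecules at B3LYP-D3(BJ)/def2-SVP in the gas phase on the substituted carbon at substituted carbon path, 4.5 kcal/mol, is lower than that on the substituted carbon at unsubstituted carbon path, 5.8 kcal/mol.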